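Which bonds have to change in `[OH+]=C([C:1](Cl)=[CH2:8])/[CH:9]=[CH:5]/Cl>>OC1=[CH:9][C@@H:5](Cl)[CH2:8][C+:1]1Cl`? C8-C5 has to form, and it is the one bond made; the drawing shows no bond broken. C8-C1 drops to a single bond, C9-C5 drops to a single bond, and so does the carbon-oxygen bond, while the bond between the oxygen-bearing carbon and C9 rises to a double bond. The product carries a five-membered ring with a hydroxyl group on one ring carbon. The positive charge is drawn on oxygen in the reactant and on the chlorine-bearing carbon C1 in the product. The step drawn here, read from left to right, is a Nazarov cyclisation.

What has to be known before anyone quotes a barrier for this step? How high does the saddle point stand, and counted from where? In which kind of energy, by which method, and in which medium? Every answer to these questions brings its own number for one and the same saddle point.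

Unless something else is named, an energy here is an electronic energy at ωB97M-V/def2-TZVP on geometries from B3LYP-D3(BJ)/def2-SVP in the gas phase, and a barrier is counted from the reactant at its lowest located minimum. On that footing, the calculation finds a 20.4 kcal/mol barrier in electronic energy above the reactant at its lowest located minimum at ωB97M-V/def2-TZVP//B3LYP-D3(BJ)/def2-SVP in the gas phase. That number is bare electronic energy, with vibrations left out.

What does the zero-point term do to it? The step carries a 19.8 kcal/mol barrier in electronic energy with zero-point energy above the reactant at its lowest located minimum at ωB97M-V/def2-TZVP//B3LYP-D3(BJ)/def2-SVP in the gas phase. The same question can be put on the method used for the geometries. Going from electronic energy to electronic energy with zero-point energy at B3LYP-D3(BJ)/def2-SVP in the gas phase moves the barrier, counted from the reactant at its lowest located minimum, by 0.6 kcal/mol, which counts as about the same.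

Enthalpy comes next, and the step has a 19.2 kcal/mol barrier in enthalpy above the reactant at its lowest located minimum at ωB97M-V/def2-TZVP//B3LYP-D3(BJ)/def2-SVP in the gas phase. Going from electronic energy to enthalpy at B3LYP-D3(BJ)/def2-SVP in the gas phase lowers the barrier, counted from the reactant at its lowest located minimum, by 1.2 kcal/mol.

The free energy of activation is the difference in Gibbs free energy between the saddle point and the reactant, the quantity that enters the rate constant of transition state theory. The computed value for this step is a 20.9 kcal/mol barrier in free energy (harmonic, 1 atm) above the reactant at its lowest located minimum at ωB97M-V/def2-TZVP//B3LYP-D3(BJ)/def2-SVP in the gas phase. Going from electronic energy to free energy (harmonic, 1 atm) at B3LYP-D3(BJ)/def2-SVP in the gas phase moves the barrier, counted from the reactant at its lowest located minimum, by 0.5 kcal/mol, which counts as about the same.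

Does the treatment of the low modes change this? The step now has a 20.5 kcal/mol barrier in free energy (low modes after Grimme, 1 atm) above the reactant at its lowest located minimum at ωB97M-V/def2-TZVP//B3LYP-D3(BJ)/def2-SVP in the gas phase. Going from electronic energy to free energy (low modes after Grimme, 1 atm) at B3LYP-D3(BJ)/def2-SVP in the gas phase moves the barrier, counted from the reactant at its lowest located minimum, by 0.1 kcal/mol, which counts as about the same.

The standard state is the remaining setting among the kinds of energy. With it changed, the calculation assigns a 20.9 kcal/mol barrier in free energy (harmonic, 1 M) above the reactant at its lowest located minimum at ωB97M-V/def2-TZVP//B3LYP-D3(BJ)/def2-SVP in the gas phase. Both changes at once leave the step with a 20.5 kcal/mol barrier in free energy (low modes after Grimme, 1 M) above the reactant at its lowest located minimum at ωB97M-V/def2-TZVP//B3LYP-D3(BJ)/def2-SVP in the gas phase.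

Now keep the structures fixed and change the method. What happens to the bare electronic barrier? On the geometries optimised at B3LYP-D3(BJ)/def2-SVP, the saddle point's and those of the minima on both sides, the barrier in electronic energy above the reactant at its lowest located minimum in the gas phase comes to 21.8 kcal/mol at B3LYP-D3(BJ)/def2-SVP, 21.0 kcal/mol at B3LYP-D3(BJ)/def2-TZVP, 19.7 kcal/mol at M06-2X/6-311+G(d,p) and 20.4 kcal/mol at ωB97M-V/def2-TZVP. Each change can also be stated as a shift. In electronic energy in the gas phase, the change from B3LYP-D3(BJ)/def2-SVP to B3LYP-D3(BJ)/def2-TZVP//B3LYP-D3(BJ)/def2-SVP moves the barrier, counted from the reactant at its lowest located minimum, by 0.8 kcal/mol, which counts as about the same. In electronic energy in the gas phase, the change from B3LYP-D3(BJ)/def2-SVP to M06-2X/6-311+G(d,p)//B3LYP-D3(BJ)/def2-SVP lowers the barrier, counted from the reactant at its lowest located minimum, by 2.1 kcal/mol.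

One question remains on the barrier: what happens when a continuum surrounds the cation? Two solvents were tried, each with two models. Going from the gas phase to a conductor-like polarizable continuum model of toluene at B3LYP-D3(BJ)/def2-SVP, in electronic energy, lowers the barrier, counted from the reactant at its lowest located minimum, by 1.8 kcal/mol, and going from the gas phase to the SMD (solvation model based on density) continuum model of toluene at B3LYP-D3(BJ)/def2-SVP, in electronic energy, lowers the barrier, counted from the reactant at its lowest located minimum, by 2.4 kcal/mol. For the other solvent, going from the gas phase to a conductor-like polarizable continuum model of acetonitrile at B3LYP-D3(BJ)/def2-SVP, in electronic energy, lowers the barrier, counted from the reactant at its lowest located minimum, by 3.0 kcal/mol, and going from the gas phase to the SMD (solvation model based on density) continuum model of acetonitrile at B3LYP-D3(BJ)/def2-SVP, in electronic energy, lowers the barrier, counted from the reactant at its lowest located minimum, by 4.2 kcal/mol.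

Where does the step lead? The path shows a reaction energy of -1.7 kcal/mol in electronic energy between the minima at the two ends of the path at B3LYP-D3(BJ)/def2-SVP in the gas phase. The step has a reaction energy of -4.5 kcal/mol in electronic energy between the minima at the two ends of the path at ωB97M-V/def2-TZVP//B3LYP-D3(BJ)/def2-SVP in the gas phase.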